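In `O=[C:5]1[CH2:4][C@@H:9](c2cccc(Cl)c2)[O:6]1>>O=[C:5]=[CH2:4].Clc1cccc([CH:9]=[O:6])c1` the bonds at stake are C4-C9 and O6-C5, which break, and C4-C5 and C9-O6, which each rise to a double bond. The step drawn here, read from left to right, is a [2+2] cycloreversion of a beta-lactone to a ketene and a carbonyl compound. The drawing shows one molecule going to two, with no reagent and no catalyst, and every atom of the reactant ends up in one of the two products. The reactant `O=[C:5]1[CH2:4][C@@H:9](c2cccc(Cl)c2)[O:6]1` is a neutral molecule with one four-membered ring, made up of C5, C4, C9 and O6. C5 is the carbonyl carbon of the lactone: it carries a doubly bonded oxygen outside the ring and is joined to the ring oxygen O6 and to C4. C4 is a methylene carbon with two hydrogens and no other group. C9 is the one stereocentre of the molecule; it bears a hydrogen and a chlorophenyl group, with the chlorine meta to the point of attachment. O6 links C9 to C5, and this is the ester linkage that closes the ring. The chlorophenyl ring and its chlorine carry no labels, and none of their bonds stands among the changes. The two bonds that break, C4-C9 and O6-C5, share no atom; C4-C5 and C9-O6 are the other two sides of the ring. Two molecules come out: the ketene `[CH2:4]=[C:5]=O`, in which C5 bears a double bond to its oxygen and another to C4, and the aldehyde `[O:6]=[CH:9]c1cccc(Cl)c1`, in which C9 bears a double bond to O6 beside its hydrogen and the chlorophenyl group, and the stereocentre at C9 is gone. On geometries from B3LYP-D3(BJ)/def2-SVP throughout: electronic energies in the gas phase, with barriers from the reactant at its lowest located minimum. The barrier of this step: 46.4 kcal/mol at B3LYP/def2-SVP; 46.4 kcal/mol at B3LYP-D3(BJ)/def2-SVP; the move, 0.0 kcal/mol. That move has a median of -0.6 kcal/mol in its class (161 steps computed alike) and runs from -1.1 kcal/mol to 0.0 kcal/mol in eight of ten: this step lies at the upper edge of that span. A next step of this class computed alike: its barrier at B3LYP/def2-SVP plus the class's median, give or take 0.6 kcal/mol, is what to expect at B3LYP-D3(BJ)/def2-SVP: it held in eight of ten or more of these steps. On this step itself 46.4 kcal/mol with the median added gives 45.8 kcal/mol, 0.6 kcal/mol from the 46.4 kcal/mol at B3LYP-D3(BJ)/def2-SVP: within that allowance. B3LYP-D3(BJ)/def2-SVP puts this step's barrier too low: on the same geometries ωB97M-V/def2-TZVP gives 53.6 kcal/mol.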